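The groups at the reacting atoms can be read from the drawing `CC[B:1](CC)[CH2:8]/[CH:4]=[CH:3]/C>>CC[B:1](CC)[C@@H:3](C)[CH:4]=[CH2:8]`: boron atom B1 carries two ethyl groups, C3 carries a methyl group and one hydrogen, C8 carries two hydrogens, and C4, between C3 and C8, carries one hydrogen.

As drawn, from left to right, this step is a 1,3-borotropic shift of an allylboron compound.

On the left stands a neutral trivalent borane: B1 is joined to the two ethyl groups and to C8, the end of a four-carbon chain with a trans double bond between C4 and C3. On the right stands its isomer, in which B1 is joined to C3, a carbon that also carries the methyl group and a vinyl group made up of C4 and C8. The new bond on the product side is B1-C3, and the bond that is gone is B1-C8. C8-C4 rises to a double bond, and C4-C3 drops to a single bond. C8 stands as a methylene end in the product. C3 bears four different groups there; it is a stereocentre, and the product is drawn as one enantiomer.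

Both levels are run on one set of geometries, from B3LYP-D3(BJ)/def2-SVP; the energies are electronic, in the gas phase; each reaction energy is taken between the reactant and the product, each at its lowest located minimum. This step's reaction energy is 5.7 kcal/mol at B3LYP/def2-SVP and 3.7 kcal/mol at B3LYP-D3(BJ)/def2-SVP: the reaction energy shifts by -2.0 kcal/mol. Among the 211 steps counted for this class, the shift has its median at -1.9 kcal/mol; -2.9 kcal/mol to -0.8 kcal/mol holds eight of ten; among those counted, this step lies inside that span. For a further step in this class, the reaction energy at B3LYP-D3(BJ)/def2-SVP is estimated as the one at B3LYP/def2-SVP less 1.9 kcal/mol; the margin is 1.1 kcal/mol, that span's farthest reach from its median; the margin tells how well the one level can stand in for the other in this class, not how accurate either is. For this step the rule yields 5.7 kcal/mol less 1.9 kcal/mol, that is 3.8 kcal/mol; the value computed at B3LYP-D3(BJ)/def2-SVP is 3.7 kcal/mol; 0.1 kcal/mol apart, inside the margin.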